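At the reactant end of the path, before any bond has started to change, the two partners are still separate molecules, and the reaction as drawn is `O=[C:7]=[CH:3]Cl.CC(C)[CH:9]=[O:2]>>CC(C)[C@H:9]1[C@@H:3](Cl)[C:7](=O)[O:2]1`. The step drawn here, read from left to right, is a [2+2] cycloaddition of a ketene with a carbonyl compound to a beta-lactone.

The ketene partner is chloroketene, `O=[C:7]=[CH:3]Cl`. Its carbon C7 is the central atom of the cumulated unit: it carries a doubly bonded oxygen on one side and is doubly bonded to C3 on the other. C3 is the terminal carbon of that unit, and it bears one hydrogen and one chlorine atom. The carbonyl partner is isobutyraldehyde, `CC(C)[CH:9]=[O:2]`. Its carbon C9 is doubly bonded to O2 and bears one hydrogen and an isopropyl group, attached through the central carbon of that group, which in turn carries two methyl groups. O2 bears no substituent.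

Reading across the arrow, two bonds form. C3-C9 forms between the chlorine-bearing carbon of the ketene and the carbonyl carbon of the aldehyde. C7-O2 forms between the central carbon of the ketene and the oxygen of the aldehyde. C3-C7 drops to a single bond. C9-O2 also drops to a single bond. Both of these atom pairs stay bonded in the product, and no bond breaks as drawn.

The product, `CC(C)[C@H:9]1[C@@H:3](Cl)[C:7](=O)[O:2]1`, holds a four-membered ring. Its atoms run C9, C3, C7, O2 and back to C9. C7 is now the carbonyl carbon of the lactone: the oxygen it carried in the ketene stays doubly bonded to it, and O2 is attached to it as the ring oxygen. C3 stands between C7 and C9 and still bears its chlorine and its hydrogen. C9 stands between C3 and O2 and still bears its isopropyl group and its hydrogen. In the product C3 and C9 each carry four different groups, and the drawn structure specifies the configuration at each of them. The substituents at the reacting atoms are therefore the chlorine on C3, the isopropyl group on C9 and the carbonyl oxygen on C7.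

Energies are electronic, at B3LYP-D3(BJ)/def2-SVP in the gas phase, counted from the complex of the two partners; how far a bond has come means the share made of its change in Wiberg bond order between the path's two ends. 19.2 kcal/mol up to the saddle point, -32.4 kcal/mol from end to end of the path. The saddle point has C3-C9 at 2.32 Å (bond order 0.26) and C7-O2 at 1.81 Å (bond order 0.41). There the two forming bonds have come 32% of their way on the mean; in its class, 342 steps computed alike, the median is 34% and eight of ten lie between 29% and 41%: this step lies inside that span. Halved at the median of their reaction energies, -30.7 kcal/mol, these steps show a median of 32% at the saddle points of the more downhill half and of 36% in the other half: in this class the two halves do not part clearly; this step is of the more downhill half. Three classes computed alike, in the order of their median reaction energies, each with that median and with the median of how far the bonds have come at its saddle points: 196 steps of the kind a retro-Diels-Alder loss of dinitrogen from the bicyclic adduct of an azine and an alkene: -35.2 kcal/mol, 39%; this step's own class, 342 steps: -30.7 kcal/mol, 34%; 210 steps of the kind an electrocyclic ring opening of a cyclobutene: -9.5 kcal/mol, 45%.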